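The forecaster had the drawn structures, the list of bonds that change, the method and the medium. It had no energy, no geometry and no bond order from any calculation. What can be read off the drawings is this: partner A is `[CH:9]#[N+:7][CH2-:8]`, which bears N7, C8 and C9, and partner B is `[CH2:5]=[CH:6]COC`, which bears C5 and C6. In partner A the nitrogen N7 carries the formal positive charge and sits between two carbons; C8, a methylene end, carries the formal negative charge. Partner B has a terminal double bond, with C5 as the unsubstituted end and C6 bearing the methoxymethyl group. C9-C6 forms and C8-C5 forms, so a five-membered ring closes in the product `COC[C@H]1C=NCC1`.

The forecaster reasoned that the occupied frontier orbital of the three-atom partner would be high in energy and, probably mistakenly, that it would be concentrated on the carbanion-like carbon; in this nitrile ylide it is usually taken to be larger on the other carbon, C9. On that premise, the forecaster expected the carbanion-like carbon to open the attack on the unsubstituted alkene end, which it thought would also carry the greater share of the empty orbital. The contact to the substituted alkene carbon was expected to trail, so the forecaster pictured two clearly unequal distances at the saddle point. The forecaster judged the alkene to lack any conjugating acceptor, so it thought the electronic match would be adequate only. It expected bending the linear partner to cost little energy, and it reasoned that the climb would therefore stay low. The forecaster argued that a low climb with a large release of energy should put the saddle point close to the starting materials.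

Now to the optimised saddle point, beginning with the geometry. It has a single imaginary frequency of 375i cm-1, and the motion belongs to the two new bonds. The contact at the substituted alkene carbon comes out as C9-C6 measuring 2.42 Å at the transition state. For this distance, the forecast of 2.65 Å for C9-C6 is 0.23 Å longer than the calculated value. At the other end of the ring the structure shows C8-C5 measuring 2.46 Å. The forecast of 2.20 Å for C8-C5 is 0.26 Å shorter than the calculated value. Set side by side, C8-C5 at the transition state, 2.46 Å, is longer than C9-C6, 2.42 Å.

How far have the bonds come at this point? A word on the bookkeeping: the bond orders are of Wiberg's kind, in the IAO basis and the charges are IAO charges, at B3LYP-D3(BJ)/def2-SVP. By that count the bond order of C9-C6 at the transition state, 0.24, and that of C8-C5, 0.25, are about the same. The alkene bond keeps a C6-C5 bond order of 1.68 at the transition state, and the calculation reports a synchronicity of 0.97 at the transition state. Averaged over both new bonds, the two forming bonds have made 25% of their change in bond order on average at the transition state. On the place of the saddle point along the path, the blind forecast that the transition state would be early holds: the transition state is early.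

Electron flow between the two molecules is the next question, and here partner A has given up 0.09 e of charge at the transition state. The orbital energies point the same way, because the gap from the HOMO of partner A to the LUMO of partner B at B3LYP-D3(BJ)/def2-SVP, 5.8 eV, is smaller than the gap from the HOMO of partner B to the LUMO of partner A at B3LYP-D3(BJ)/def2-SVP, 6.6 eV.

That leaves the energies, and for them what follows is electronic energy at ωB97M-V/def2-TZVP on geometries from B3LYP-D3(BJ)/def2-SVP in the gas phase wherever nothing else is named, with each barrier counted from the separated molecules. The ring closure carries a -77.3 kcal/mol reaction energy in electronic energy between the separate, relaxed molecules of the two sides at ωB97M-V/def2-TZVP//B3LYP-D3(BJ)/def2-SVP in the gas phase. Splitting the climb into its parts, the 10.9 kcal/mol of electronic energy to distort partner A, the 4.6 kcal/mol of electronic energy to distort partner B and the electronic interaction energy of -11.2 kcal/mol between them add up to the barrier of 4.3 kcal/mol in electronic energy above the separated molecules at B3LYP-D3(BJ)/def2-SVP in the gas phase. The climb to the saddle point then comes out as a barrier of 6.8 kcal/mol in electronic energy above the separated molecules at ωB97M-V/def2-TZVP//B3LYP-D3(BJ)/def2-SVP in the gas phase. Against that figure, the blind forecast of 9.0 kcal/mol for the barrier in electronic energy above the separated molecules at ωB97M-V/def2-TZVP//B3LYP-D3(BJ)/def2-SVP in the gas phase lies 2.2 kcal/mol over the calculated value.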